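Let us begin with what the forecaster had on the board: the two structures, the bonds that change, the level, the medium and the question, with no number from the calculation in sight. Partner A is `[C-:6]#[O+:9]`, which bears C6 and O9, and partner B is `[NH:3]=[C:7](O)[OH:8]`, which bears N3, H8, C7 and O8. On the right of the board stands `[O:9]=[CH:6][NH:3][C:7](=[O:8])O`, with C6 now bonded to the former H8, N3 and O9. Reading the drawings, we see two bonds form, C6-H8 and N3-C6, and one break, O8-H8. Meanwhile N3-C7 drops to a single bond, C6-O9 drops from a triple to a double bond and C7-O8 rises to a double bond.

Now let us follow the forecaster's reasoning from those drawings. The forecaster judged that the carbon of partner A would be only weakly nucleophilic. It reasoned that the orbital taking up H8 would be a sigma-type lone pair. Breaking O8-H8 while forcing N3 onto C6 should demand heavy distortion. The forecaster expected N3 to be a reasonable donor and H8 to be acidic. It also expected the step to run clearly downhill. Even so, H8 would have a fairly long gap to cross. From these costs and gains the forecaster inferred a value for the barrier. For the transition state the forecaster pictured H8 roughly midway in transfer. N3-C6 would stay long, since the attack of N3 on C6 would wait on the arrival of H8. The forecaster reasoned that a path both downhill and strongly distorted would have a central transition state.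

Now we open the calculation. It locates a saddle point with a single imaginary frequency of 1194i cm-1, and along the path the bonds change in one stage. For the energies, unless something else is named, an energy here is an electronic energy at ωB97M-V/def2-TZVP on geometries from B3LYP-D3(BJ)/def2-SVP in the gas phase, and a barrier is counted from the separated molecules.

What does it cost to bring the two molecules into their transition-state shapes? The electronic distortion energy of partner A at B3LYP-D3(BJ)/def2-SVP in the gas phase, 0.3 kcal/mol, is smaller than that of partner B, 59.9 kcal/mol. Against this cost stands an electronic interaction energy of -31.6 kcal/mol between the two distorted partners at the transition state at B3LYP-D3(BJ)/def2-SVP in the gas phase. Next on the board we write a barrier of 28.7 kcal/mol in electronic energy above the separated molecules at B3LYP-D3(BJ)/def2-SVP in the gas phase. Then comes the barrier itself, a barrier of 37.3 kcal/mol in electronic energy above the separated molecules at ωB97M-V/def2-TZVP//B3LYP-D3(BJ)/def2-SVP in the gas phase. The blind forecast of 33.0 kcal/mol for the barrier in electronic energy above the separated molecules at ωB97M-V/def2-TZVP//B3LYP-D3(BJ)/def2-SVP in the gas phase lies 4.3 kcal/mol under the calculated value.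

Let us move to the geometry and take the bond that breaks to begin with. O8-H8 starts from an O8-H8 distance of 0.97 Å at the reactant end of the path and reaches an O8-H8 distance of 1.31 Å at the transition state. The path ends with a C6-H8 distance of 1.11 Å at the product end of the path, and it passes through a C6-H8 distance of 1.30 Å at the transition state. The forecast of 1.35 Å for C6-H8 is 0.05 Å longer than the calculated value and counts as a hit. The other new bond finishes with an N3-C6 distance of 1.39 Å at the product end of the path, and the transition state has an N3-C6 distance of 2.03 Å at the transition state. As for this second contact, the forecast of 1.75 Å for N3-C6 is 0.28 Å shorter than the calculated value.

We turn to the bonding now, and charges are IAO charges and bond orders are Wiberg bond orders in the IAO basis, at B3LYP-D3(BJ)/def2-SVP. The bond order of C6-H8 at the transition state, 0.57, is larger than that of N3-C6, 0.42. Beside these two we write O8-H8 with a bond order of 0.32 at the transition state. The remaining three bonds show C6-O9 with a bond order of 2.28, C7-O8 with a bond order of 1.41 and N3-C7 with a bond order of 1.30.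

Let us look at the charges on the migrating atom. H8 carries a charge of 0.35 e on H8 at the reactant end of the path, and the transition state gives it a charge of 0.25 e on H8 at the transition state. Across the gap between the molecules, partner A has given up 0.06 e of charge at the transition state, and partner B has taken up 0.06 e of charge at the transition state.

Now the motion at the saddle point itself. In that mode, O8-H8 makes up 58% of the stretching of the three forming and breaking bonds in the imaginary mode, and C6-H8 makes up 40% of the stretching of the three forming and breaking bonds in the imaginary mode. The remaining contact enters too, for N3-C6 makes up 2% of the stretching of the three forming and breaking bonds in the imaginary mode.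

One question stays on the board: where does the transition state sit along the path? Bond by bond, C6-H8 has made 62% of its change in bond order at the transition state, and O8-H8 has made 61% of its change in bond order. At the transition state, C6-H8 and O8-H8 are about equally far along. For the bond to nitrogen, N3-C6 has made 38% of its change in bond order at the transition state. On average the three forming and breaking bonds stand at 53% of their change in bond order, and the blind forecast that the transition state would be central holds: the saddle point is central.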